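Start with the bonds: in `FC(F)(F)/[CH:7]=[CH:4]/[CH:1]=[CH:8]/CCC/[CH:9]=[CH:5]/C(F)(F)F>>FC(F)(F)[C@@H:7]1[CH:4]=[CH:1][C@@H:8]2CCC[C@@H:9]2[C@H:5]1C(F)(F)F`, which must you make and which must you break? C7-C5 and C8-C9 are the two that form, and nothing breaks outright. The step drawn here, read from left to right, is an intramolecular Diels-Alder reaction.

What are you starting from? The reactant is one open chain with no ring in it. The C7-C4 and C1-C8 double bonds are joined through C4-C1, a tether of three methylene carbons runs from C8 to C9, and C9 is double-bonded to C5. All three double bonds are drawn trans.

What becomes of those bonds? C7-C4 drops to a single bond, C1-C8 drops to a single bond and C5-C9 drops to a single bond, while C4-C1 rises to a double bond.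

And what do you end with? The product has two rings that share the C8-C9 bond: a six-membered ring of C7, C4, C1, C8, C9 and C5, and a five-membered ring of C8, C9 and the three methylene carbons.

What sits at the reacting atoms? C7 and C5 each carry a trifluoromethyl group and one hydrogen, so the new C7-C5 bond joins the two carbons that bear those groups. C8 and C9 each carry one hydrogen and one end of the tether. As drawn, all four of these atoms are stereocentres in the product.

Reaction energies are differences between the reactant and the product, each at its lowest located minimum; all energies are electronic energies in the gas phase; one set of geometries, optimised at B3LYP-D3(BJ)/def2-SVP, serves both levels. From B3LYP/def2-SVP to B3LYP-D3(BJ)/def2-SVP this step's reaction energy goes from -26.7 kcal/mol to -35.3 kcal/mol: the reaction energy shifts by -8.6 kcal/mol. For this class (360 counted steps), the shift has its median at -5.7 kcal/mol; -7.7 kcal/mol to -2.5 kcal/mol holds eight of ten; this step, one of those counted, lies under that span. As to a further step of the class, the class's rule gives its reaction energy at B3LYP-D3(BJ)/def2-SVP as the one at B3LYP/def2-SVP less 5.7 kcal/mol, allowing 3.2 kcal/mol, that span's farthest reach from its median; such a margin covers the move from one level to the other and says nothing of the error left at the second. This step by the rule: -26.7 kcal/mol less 5.7 kcal/mol comes to -32.4 kcal/mol; the calculation at B3LYP-D3(BJ)/def2-SVP has -35.3 kcal/mol, 2.9 kcal/mol away, inside the margin; a step beyond the span's end nearer the median can still lie inside the margin, which is the span's longer side.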